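`N[N:1](O)[CH2:9][O:7][CH3:8]`

C8-N1 forms, C8-O7 breaks, C9-N1 breaks and C9-O7 rises to a double bond in this reaction: `N[N:1](O)[CH2:9][O:7][CH3:8]>>[O:7]=[CH2:9].N[N:1](O)[CH3:8]`. What changes in this step is this: a carbon-nitrogen bond forms, a carbon-nitrogen bond breaks, a carbon-oxygen bond breaks and a carbon-oxygen single bond becomes a double bond; the class of this step holds steps that start from one molecule, taken from two public data sets and computed anew, that share one pattern of such changes with it. In the steps of one class the same bonds change and the same ones share an atom; the members have at most 10 non-hydrogen atoms.

What do you start from? You have one molecule, `[CH3:8][O:7][CH2:9][N:1](N)O`, and you can read it along a chain of four reacting atoms. N1 is a nitrogen with three neighbours and no hydrogen: an amino group, a hydroxyl group and the methylene carbon C9. C9 bears two hydrogens and is bonded to N1 and to the oxygen O7. O7 is an ether oxygen, bonded to C9 and to C8, and C8 is a methyl carbon with three hydrogens.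

Which atoms take part at the saddle point? At the saddle point, N1, C9, O7 and C8 form a ring of four atoms.

What do you get? Two molecules: formaldehyde, `[CH2:9]=[O:7]`, with its new double bond between C9 and O7, and `[CH3:8][N:1](N)O`, where N1 now bears C8 as a methyl group.

Both barriers count from the minimum at the reactant end of the path, at B3LYP-D3(BJ)/def2-SVP in the gas phase, with geometries and harmonic frequencies of that level; in this class one molecule passes through the saddle point. At absolute zero the vibrations still hold energy, the zero-point energy; its change up to the saddle point corrects the electronic barrier. The electronic barrier of this step, 66.6 kcal/mol, becomes 64.5 kcal/mol with zero-point energy: the correction amounts to -2.1 kcal/mol. In the 123 steps counted for this class the median correction is -1.9 kcal/mol, four in five from -2.9 kcal/mol to -1.2 kcal/mol; this step's correction lies inside that range. On a further step of the class take 1.9 kcal/mol off the electronic barrier and keep a margin of 1.0 kcal/mol: that held in at least four of five counted steps. 66.6 kcal/mol less 1.9 kcal/mol leaves 64.7 kcal/mol; computed: 64.5 kcal/mol; the gap, 0.2 kcal/mol, lies inside the margin.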